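Study notes for later: one step, forecast first, calculation second. The forecaster could see the drawn structures, the bonds that change, the level, the medium and the question asked. It could see no number of the calculation.

The step as drawn: `C[Si](C)(C)/[C:1]([CH3:9])=[CH:4]/[CH:3]=[O:2]>>C[Si](C)(C)[C:1](=[CH2:9])/[CH:4]=[CH:3]\[OH:2]`

As drawn, from left to right, this step is a [1,5] sigmatropic shift of hydrogen from a methyl group, cis to the carbonyl group, to the oxygen of an enone or enal, giving a dienol.

Read the atoms along the chain before anything else. C1 carries the trimethylsilyl group and the methyl carbon C9, and H9 is one of the hydrogens on C9. C1 is double-bonded to C4, C4 is joined to C3, and C3 is double-bonded to O2. In the product the hydrogen sits on O2, so H9-C9 breaks and H9-O2 forms. The drawn skeleton rearranges with it. C9-C1 rises to a double bond, C1-C4 drops to a single bond, C4-C3 rises to a double bond and C3-O2 drops to a single bond. The silicon group stays on C1 on both sides of the arrow. The heavy atoms keep their connections, and H9 is the one atom that changes its partner.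

The forecaster reasoned that the hydrogen would have to be shared between a carbon and an oxygen that stood far apart in the open chain. It thought the chain would have to bring those two ends together while the transfer happened. The forecaster mistook the methyl carbon-hydrogen bond, which is allylic and so activated, for a strong and unactivated one, and it reasoned that breaking that bond would weigh on the barrier. The forecaster assumed that the step would also run uphill, because a carbonyl plus an alkene should be more stable than an enol conjugated into a diene. The forecaster inferred its figure for the barrier from the intrinsic cost and the uphill run together. The forecaster reasoned that an uphill step should have its transition state shifted toward the product. It expected the hydrogen to stand closer to oxygen than to carbon at the saddle point. The forecaster expected a long breaking carbon-hydrogen bond and a shorter forming oxygen-hydrogen bond, and it concluded that the transition state would be late.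

Now the calculation. Here the level is ωB97M-V/def2-TZVP//B3LYP-D3(BJ)/def2-SVP in the gas phase, energies are told in electronic energy and a barrier is measured from the minimum at the reactant end of the path, save where something else is named.

The height of the climb comes up front. On the geometries optimised at B3LYP-D3(BJ)/def2-SVP, the saddle point's and those of the minima on both sides, the barrier in electronic energy above the minimum at the reactant end of the path in the gas phase comes to 27.8 kcal/mol at B3LYP-D3(BJ)/def2-SVP, 28.7 kcal/mol at B3LYP-D3(BJ)/def2-TZVP, 26.3 kcal/mol at PBE0-D3(BJ)/def2-TZVP, 30.9 kcal/mol at ωB97X-D/6-311+G(d,p) and 30.6 kcal/mol at ωB97M-V/def2-TZVP. The blind forecast of 38.0 kcal/mol for the barrier in electronic energy above the minimum at the reactant end of the path at ωB97M-V/def2-TZVP//B3LYP-D3(BJ)/def2-SVP in the gas phase came out 7.4 kcal/mol too high.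

Across the step the calculation has a reaction energy of 8.1 kcal/mol in electronic energy between the minima at the two ends of the path at ωB97M-V/def2-TZVP//B3LYP-D3(BJ)/def2-SVP in the gas phase.

A check on the surroundings belongs here too. At B3LYP-D3(BJ)/def2-SVP, in electronic energy, the SMD (solvation model based on density) continuum model of acetonitrile in place of the gas phase moves the barrier, counted from the reactant at its lowest located minimum, by 0.6 kcal/mol: the two values count as about the same. The other solvent gets the same check. At B3LYP-D3(BJ)/def2-SVP, in electronic energy, the SMD (solvation model based on density) continuum model of toluene in place of the gas phase moves the barrier, counted from the reactant at its lowest located minimum, by 0.4 kcal/mol: the two values count as about the same.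

On to the geometry, beginning at the carbon end of the moving hydrogen. The optimised reactant has an H9-C9 distance of 1.10 Å at the reactant end of the path, and the saddle point has an H9-C9 distance of 1.39 Å at the transition state. The forecast of 1.45 Å for H9-C9 came out 0.06 Å too long, which counts as a hit.

The oxygen end needs the same two numbers. The product has an H9-O2 distance of 0.97 Å at the product end of the path, and the saddle point has an H9-O2 distance of 1.26 Å at the transition state. The forecast of 1.20 Å for H9-O2 came out 0.06 Å too short, which counts as a hit.

What does the motion at the saddle point look like? The path runs in one stage, through a saddle point with a single imaginary frequency of 1768i cm-1. Of the stretching of the two forming and breaking bonds in the imaginary mode, H9-O2 makes up 54%.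

For the electrons I switch to bond orders and charges. By bond order is meant the Wiberg bond order in the IAO basis, by charge the IAO charge, at B3LYP-D3(BJ)/def2-SVP. The two bonds to H9 show a bond order of 0.41 for H9-O2 at the transition state and a bond order of 0.44 for H9-C9. Around the chain, the carbon end has a bond order of 1.38 for C9-C1 and a bond order of 1.39 for C1-C4. The oxygen end has a bond order of 1.40 for C4-C3 and a bond order of 1.44 for C3-O2.

Charges only mean something beside the reactant values, so I note them in pairs. H9 carries a charge of 0.16 e on H9 at the reactant end of the path and a charge of 0.26 e on H9 at the transition state. C9 carries a charge of -0.39 e on C9 at the reactant end of the path and a charge of -0.44 e on C9 at the transition state. O2 carries a charge of -0.40 e on O2 at the reactant end of the path and a charge of -0.42 e on O2 at the transition state.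

Now the look of the transition state as a whole. H9-O2 has covered 50% of the way to its product bond order, and H9-C9 has covered 54% of the way to its product bond order. On average the two forming and breaking bonds stand at 52% of their change in bond order. The blind forecast that the transition state would be late does not hold: the transition state is central.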